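`O=[c:5]1[o:4][c:6](-c2ccc(-c3cc(F)cc(F)c3)o2)[n:7][s:2]1>>O=[C:5]=[O:4].Fc1cc(F)cc(-c2ccc([C:6]#[N+:7][S-:2])o2)c1`

`O=[c:5]1[o:4][c:6](-c2ccc(C(F)(F)F)o2)[n:7][s:2]1>>O=[C:5]=[O:4].FC(F)(F)c1ccc([C:6]#[N+:7][S-:2])o1`

The two reactions drawn here belong to one class: read from left to right, each is a loss of carbon dioxide from a 1,3,4-oxathiazol-2-one to a nitrile sulfide.

A single group differs between the two drawings: the 3,5-difluorophenyl member carries a benzene ring with a fluorine on each of two ring carbons, each separated by one carbon from the point of attachment, and the trifluoromethyl member carries one carbon bearing three fluorines in that place. Everything else is the same in both. Each molecule is built on a five-membered ring of S2, C5, O4, C6 and N7, in that order, with N7 closing back onto S2. C5 is the carbonyl carbon, with its outer oxygen double-bonded to it. C6 bears a furan ring through one of the furan carbons next to the furan oxygen. The changed group sits on the other such carbon, across the furan oxygen. It stands on no reacting atom and on no neighbour of one: the furan lies between it and C6. Two bonds break, the same two in both members: C6-O4 and S2-C5. C5-O4 rises to a double bond, and C6-N7 rises to a triple bond. The ring opens into two molecules. C5 leaves with O4 and the carbonyl oxygen as carbon dioxide. The other product keeps the furan and the changed group, and carries a chain of C6, N7 and S2, drawn with a positive charge on N7 and a negative charge on S2.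

One set of geometries, from B3LYP-D3(BJ)/def2-SVP, serves both kinds of energy, and the harmonic frequencies come from there too; gaps of 1.0 kcal/mol or less are left uncalled; both members' barriers are counted from the reactant at its lowest located minimum; every barrier below is computed at B3LYP-D3(BJ)/def2-SVP in the gas phase; for the free energies every molecule counts as an ideal gas at 1 atm and 298.15 K.

The 3,5-difluorophenyl member's barrier stands at 35.4 kcal/mol and the trifluoromethyl member's at 35.9 kcal/mol in electronic energy; with 0.5 kcal/mol between the two, the barriers are too close to call.

For the 3,5-difluorophenyl member the barrier in free energy is 31.4 kcal/mol, for the trifluoromethyl member it is 32.5 kcal/mol; the gap is 1.1 kcal/mol, and the lower barrier is the 3,5-difluorophenyl member's.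

The 3,5-difluorophenyl member's barrier moves by -4.0 kcal/mol from electronic energy to free energy, the trifluoromethyl member's by -3.4 kcal/mol; the trifluoromethyl member's barrier less the 3,5-difluorophenyl member's makes a gap of +0.5 kcal/mol before the change and of +1.1 kcal/mol after, a move of 0.6 kcal/mol.

Among 189 counted pairs that 157 reactions of the class form, the sizes of the moves have these medians: 3.3 kcal/mol for a barrier, 0.2 kcal/mol for a gap; for eight of ten gaps the move is 0.5 kcal/mol or less; 73 of the pairs have a gap that is called in electronic energy: in free energy the order is kept in 64 of these, turned round in none and too close to call in 9; the count holds this pair too.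

For a further pair of this class, the gap in free energy is estimated as the gap in electronic energy, plus or minus 0.5 kcal/mol in eight cases of ten; a single barrier is another matter: its median move, 3.3 kcal/mol, is at least twice the gap's, 0.2 kcal/mol; these numbers are on the change of the kind of energy alone, not on how true the harmonic treatment is.

Here the gap moves by 0.6 kcal/mol and so lies beyond the 0.5 kcal/mol that eight of ten keep; too close to call in electronic energy, the pair's order is called in free energy: the 3,5-difluorophenyl member has the lower barrier.

How often such an estimate holds was counted on some computed cases of the class; for further cases it may hold less often.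

Outside that comparison, on the same geometries, the more reliable ωB97M-V/def2-TZVP gives electronic barriers of 43.9 kcal/mol for the 3,5-difluorophenyl member and 44.7 kcal/mol for the trifluoromethyl member.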